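How far along its path does the saddle point of the step `CC(=O)[N-:5][N+:7](C)=[CH2:8].C[C:2]#[C:6]C=O>>CC(=O)[N:5]1[N:7](C)[CH2:8][C:6](C=O)=[C:2]1C` lie, and where does that place the step among the steps of its class?

The bonds to be made are C8-C6 and N5-C2. C8-C6 forms between the methylene carbon of `[CH2:8]=[N+:7](C)[N-:5]C(C)=O` and one alkyne carbon of `C[C:2]#[C:6]C=O`, and N5-C2 forms between the negatively charged nitrogen of the same molecule and the other alkyne carbon. No bond breaks outright. C8-N7 drops to a single bond, and C6-C2 passes from the triple bond of the alkyne to the ring double bond of `CC(=O)N1C(C)=C(C=O)CN1C`. The step drawn here, read from left to right, is a 1,3-dipolar cycloaddition of an azomethine imine to an alkyne.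

Take the azomethine imine atom by atom. C8 is a bare methylene end, carrying two hydrogens and double-bonded to N7. N7 holds the formal positive charge and carries a methyl group. N5 is bonded to N7, holds the formal negative charge and carries an acetyl group, attached through its carbonyl carbon. The atoms N5, N7 and C8 make a chain with N7 between the other two, and the new bonds are made at the two ends of that chain.

The alkyne has two different ends. C2 carries a methyl group, and C6 carries a formyl group, the aldehyde function of the molecule. As labelled, the methylene end C8 goes onto the formyl-bearing C6, and the acetyl-bearing N5 goes onto the methyl-bearing C2.

The product is a five-membered ring. Read around from N5, the ring runs through N7, C8, C6 and C2 and back to N5. C8 is now a ring methylene between N7 and C6, with its two hydrogens still on it. C6 and C2 are the doubly bonded ring carbons, with the formyl group on C6 and the methyl group on C2. N5 keeps its acetyl group, N7 keeps its methyl group, and the two nitrogens remain neighbours in the ring. Each nitrogen now has three single bonds, and the drawn product is a neutral molecule with neither formal charge.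

At B3LYP-D3(BJ)/def2-SVP in the gas phase: electronic energies, counted from the complex of the two partners; a bond's progress is the share made of its change in Wiberg bond order between the path's two ends. 11.5 kcal/mol up to the saddle point, -57.8 kcal/mol from end to end of the path. The saddle point has C8-C6 at 2.16 Å (bond order 0.32) and N5-C2 at 2.43 Å (bond order 0.21). At the saddle point the two forming bonds have come 25% of their way on the mean; its class, 58 steps computed alike, has a median of 24%, with eight of ten from 23% to 26%: this step lies at the upper edge of that span, within a point of its end. Cut in two at their median reaction energy, -58.4 kcal/mol, these steps stand so: the more downhill half has its saddle points at a median of 24%, the other half at 25%: within a point of each other: in this class the two halves do not part; this step is of the less downhill half. Three classes computed alike, in the order of their median reaction energies, each with that median and with the median of how far the bonds have come at its saddle points: this step's own class, 58 steps: -58.4 kcal/mol, 24%; 68 steps of the kind a [2+2] cycloaddition of two ketenes to a cyclobutane-1,3-dione: -27.8 kcal/mol, 39%; 114 steps of the kind a retro-Diels-Alder loss of an alkene from a bicyclooctadiene to an arene: -5.2 kcal/mol, 51%. A next step of this step's class has 2 points to allow for around the class's median: eight of ten or more of its steps keep within that.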